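The question: which bonds change in this step, how large is the gap between its barriers from two kinds of calculation, and what allowance belongs to a next step of its class?

In the reaction as drawn, `[CH:6]#[N+:3][NH-:4].C[C:2](C=O)=[CH2:9]>>C[C@:2]1(C=O)[CH:6]=[N:3][NH:4][CH2:9]1`, a formyl group and a methyl group sit on C2, and the other alkene carbon, C9, is a methylene end with two hydrogens. As drawn, from left to right, this step is a 1,3-dipolar cycloaddition of a nitrile imine to an alkene.

The nitrile imine, `[CH:6]#[N+:3][NH-:4]`, is a chain of three heavy atoms. C6 bears one hydrogen and is triply bonded to N3, which carries the formal positive charge. N4, at the other end of the chain, bears one hydrogen and the formal negative charge. The alkene, `C[C:2](C=O)=[CH2:9]`, has its double bond between C2 and C9, and its formyl and methyl groups are drawn unchanged on both sides of the arrow.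

Two bonds form. C6-C2 joins the hydrogen-bearing carbon of the nitrile imine to the substituted alkene carbon, and N4-C9 joins the nitrogen end to the methylene end. C6-N3 drops to a double bond, and C2-C9 drops to a single bond. N3-N4 is drawn as a single bond on both sides.

The product, `C[C@:2]1(C=O)[CH:6]=[N:3][NH:4][CH2:9]1`, is a five-membered ring of C2, C6, N3, N4 and C9, and neither nitrogen carries a formal charge in it. C2 now bears the methyl group, the formyl group and two ring bonds, and it is drawn as a stereocentre.

The geometries come from B3LYP-D3(BJ)/def2-SVP; the barriers, electronic energies in the gas phase, count from the separated molecules. Between B3LYP-D3(BJ)/def2-SVP and ωB97M-V/def2-TZVP this step's barrier moves by +3.2 kcal/mol: from 2.7 kcal/mol to 5.9 kcal/mol. Its class, 173 steps computed alike, has a median of +3.7 kcal/mol for that change, with eight of ten from +3.0 kcal/mol to +5.3 kcal/mol: this step lies inside that span. A next step of this class computed alike: its barrier at B3LYP-D3(BJ)/def2-SVP plus the class's median, give or take 1.6 kcal/mol, is what to expect at ωB97M-V/def2-TZVP: it held in eight of ten or more of these steps. For this step the sum is 6.4 kcal/mol and the barrier at ωB97M-V/def2-TZVP 5.9 kcal/mol: 0.5 kcal/mol apart, within the allowance; taken as it is, the barrier at B3LYP-D3(BJ)/def2-SVP misses that at ωB97M-V/def2-TZVP by 3.2 kcal/mol; this step is itself among the 173 steps counted.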